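The ring of six reacting atoms in which the bonds change at the saddle point of `[CH3:4][CH3:5].[H]/N=C(/C)[C:7](C)=[CH2:1]>>[CH2:4]=[CH2:5].[H]/N=C(/C)[CH:7](C)[CH3:1]` runs through H5, C5, C4, H4, C1 and C7. The class of this step gathers steps that start from two molecules, drawn from a public data set and recomputed at one level, in each of which, as here, two carbon-hydrogen bonds form, two carbon-hydrogen bonds break, a carbon-carbon single bond becomes a double bond and a carbon-carbon double bond becomes a single bond. Of a structure only the changing bonds, and which of them have an atom in common, decide on membership; 10 non-hydrogen atoms is the largest member's size. One molecule is ethane, `[CH3:4][CH3:5]`, whose two carbons are C4 and C5. C4 carries H4 and C5 carries H5, and beyond these each carbon bears two further hydrogens and its carbon neighbour, with no substituent at either atom. The other molecule, `[H]/N=C(/C)[C:7](=[CH2:1])C`, is an imine with a carbon-carbon double bond between C7 and C1. The two ends of that double bond are substituted differently. C1 is a terminal methylene carbon with two hydrogens and no carbon substituent. C7 bears a methyl group and the imine carbon, which in turn carries another methyl group and a double bond to a nitrogen with one hydrogen. In this step C5-H5 breaks and C7-H5 forms; C4-H4 breaks and C1-H4 forms. C5-C4 rises to a double bond, and C7-C1 drops to a single bond. Ethene, `[CH2:4]=[CH2:5]`, has two hydrogens on each of C4 and C5. In the saturated imine `[H]/N=C(/C)[CH:7](C)[CH3:1]`, C7 bears the former H5 and C1, now a methyl group, bears the former H4. The two barriers are taken from the separated molecules; one level serves throughout, B3LYP-D3(BJ)/def2-SVP, for geometries and harmonic frequencies too; free energies are for ideal gases at 1 atm each, 298.15 K; in this class two molecules meet at the saddle point. From electronic to Gibbs free energy a barrier adds three changes: zero-point energy, thermal enthalpy, and entropy times minus the temperature. A correction of +7.9 kcal/mol leads from this step's barrier of 44.6 kcal/mol in electronic energy to 52.5 kcal/mol in free energy. +11.6 kcal/mol is the entropy term by itself: where two molecules moved and turned freely, one unit does so at the saddle point, and the rest has become vibration. In the 74 steps counted for this class the median correction is +8.1 kcal/mol, four in five from +7.2 kcal/mol to +9.0 kcal/mol; this step's correction lies inside that range. On a further step of the class add 8.1 kcal/mol to the electronic barrier and keep a margin of 0.9 kcal/mol: that held in at least four of five counted steps. Here: 52.7 kcal/mol by the sum, 52.5 kcal/mol by the calculation: 0.2 kcal/mol apart, inside the margin. With the geometries unchanged, a better level, ωB97M-V/def2-TZVP, gives this step an electronic barrier of 53.2 kcal/mol.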